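Student: If I had only the drawn structures of this fragmentation, how close could I get to the barrier and to the look of the saddle point?

Let us begin with what the forecaster could see. It had the reactant `C/[CH:9]=[C:6](\C)[CH:8]=O`, the two products `C[C:9]#[C:6]C` and `O=[CH2:8]`, the list of bonds that change, and the method that was going to be used. It had no energy, no distance and no bond order of any kind.

The drawings already say what has to happen. H9 sits on C9 at the start and on C8 at the end. C8 is the carbon of the aldehyde group, and it is joined to C6. To release the two products, C9-H9 breaks, C6-C8 breaks and C8-H9 forms. The atoms H9, C9, C6 and C8 close a ring of four at the transition state. The two methyl groups are still in place in the product.

From here the forecast starts. The forecaster reasoned that a hydrogen transfer through four centres, coupled to the cleavage of a carbon-carbon bond, should be very costly. It argued that the hydrogen would have to bridge two carbons that have a further carbon between them. It also thought that the reverse reaction, the addition of an aldehyde carbon-hydrogen bond across the alkyne, would lack a favourable orbital pathway. The forecaster therefore expected a barrier above those of ordinary pericyclic reactions. The forecaster judged the methyl groups to be spectators. The forecaster assumed that trading a conjugated aldehyde for an alkyne and a small aldehyde would cost much energy, so the saddle point should look like the products. On the geometry, it expected the carbon-carbon bond to be stretched a long way toward rupture. The hydrogen was pictured between its two carbons, and its old bond should then be clearly elongated.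

Now to the calculation, starting with the geometry. The hydrogen's old bond begins with a C9-H9 distance of 1.10 Å at the reactant end of the path, and the optimised saddle point has a C9-H9 distance of 1.71 Å at the transition state. The forecast of 1.45 Å for C9-H9 is 0.26 Å shorter than the calculated value. The hydrogen's new partner is C8, and here C8-H9 at the transition state, 1.25 Å, is shorter than C9-H9, 1.71 Å.

Next, the carbon-carbon bond that has to go. The reactant minimum shows a C6-C8 distance of 1.48 Å at the reactant end of the path, and at the top of the path we find a C6-C8 distance of 1.67 Å at the transition state. For this bond, the forecast of 2.05 Å for C6-C8 is 0.38 Å longer than the calculated value.

Distances are one measure, and bond orders are another. A word on definitions: the bond orders are of Wiberg's kind, in the IAO basis and the charges are IAO charges, at B3LYP-D3(BJ)/def2-SVP. By this measure C9-H9 has covered 80% of the way to its product bond order at the transition state, and C8-H9 has covered 70% of the way to its product bond order. For the third bond, C6-C8 has covered 37% of the way to its product bond order. As for the sequence, along the path C9-H9 changes before C6-C8, and the path runs in one stage. The motion across the saddle point has a single imaginary frequency of 1115i cm-1, and of the stretching of the three forming and breaking bonds in the imaginary mode, C9-H9 makes up 71%. Over the whole set, the three forming and breaking bonds have made 62% of their change in bond order on average at the transition state. Regarding the position of the saddle point, the blind forecast that the transition state would be late holds: this is a late transition state.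

That leaves the height. The convention comes beforehand: what follows is electronic energy at ωB97M-V/def2-TZVP on geometries from B3LYP-D3(BJ)/def2-SVP in the gas phase wherever nothing else is named, with each barrier counted from the minimum at the reactant end of the path. The two ends of the path are separated by a reaction energy in electronic energy between the minima at the two ends of the path at ωB97M-V/def2-TZVP//B3LYP-D3(BJ)/def2-SVP in the gas phase that comes to 42.9 kcal/mol. The climb to the saddle point comes out as a 93.1 kcal/mol barrier in electronic energy above the minimum at the reactant end of the path at ωB97M-V/def2-TZVP//B3LYP-D3(BJ)/def2-SVP in the gas phase. The blind forecast of 85.0 kcal/mol for the barrier in electronic energy above the minimum at the reactant end of the path at ωB97M-V/def2-TZVP//B3LYP-D3(BJ)/def2-SVP in the gas phase lies 8.1 kcal/mol under the calculated value.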